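On seeing `N#CC/[N:2]=[CH:1]/[CH:7]=[CH:4]\[CH3:8]>>N#CC[NH:2]/[CH:1]=[CH:7]\[CH:4]=[CH2:8]`, the forecaster thought that the reactant already had a suitable shape for the step. As drawn, from left to right, this step is a [1,5] sigmatropic shift of hydrogen from a methyl group, cis to the imine carbon and facing the lone pair of nitrogen, to the nitrogen of a 1-azadiene, giving a dienamine. The forecaster pictured N2, C1, C7, C4, C8 and H8 closing a cycle with only a slight fold of the conjugated backbone. The forecaster reasoned that the barrier should come from a carbon-hydrogen bond being partly broken in a cyclic transition state with little charge separation to stabilise it. It argued that nitrogen at the receiving end should ease the barrier somewhat because nitrogen would accept a proton-like hydrogen readily. The cyanomethyl group on N2 was thought to push the barrier back up a little because it would reduce the basicity of that nitrogen. The forecaster judged that the step should be close to thermoneutral because the conjugated dienamine would roughly compensate for the loss of the imine double bond. It inferred that the transition state should be central, with the hydrogen shared about equally between carbon and nitrogen. It reasoned that nitrogen would be the slightly better acceptor, so that the forming bond to N2 should be a little shorter than the breaking bond to C8. The forecaster concluded with one figure for the barrier and one distance for each of the two bonds.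

Read off the drawing, H8-C8 breaks and H8-N2 forms. C8-C4 and C7-C1 rise to double bonds, while C4-C7 and C1-N2 drop to single bonds. Energies come next, and here unless something else is named, barriers are counted from the minimum at the reactant end of the path and given in electronic energy, in the gas phase, at ωB97X-D/def2-TZVP//B3LYP-D3(BJ)/def2-SVP. The medium comes up for inspection next: at B3LYP-D3(BJ)/def2-SVP, in electronic energy, the SMD (solvation model based on density) continuum model of acetonitrile in place of the gas phase moves the barrier, counted from the reactant at its lowest located minimum, by 0.4 kcal/mol: the two values count as about the same. The choice of functional and basis set is a separate matter: with the saddle point and the minima on both sides kept as optimised at B3LYP-D3(BJ)/def2-SVP, the barrier in electronic energy above the minimum at the reactant end of the path in the gas phase comes to 26.7 kcal/mol at B3LYP-D3(BJ)/def2-SVP, 30.2 kcal/mol at B3LYP-D3(BJ)/6-31G(d), 28.3 kcal/mol at B3LYP-D3(BJ)/def2-TZVP, 28.3 kcal/mol at ωB97X-D/def2-SVP and 29.9 kcal/mol at ωB97X-D/def2-TZVP. The blind forecast of 32.0 kcal/mol for the barrier in electronic energy above the minimum at the reactant end of the path at ωB97X-D/def2-TZVP//B3LYP-D3(BJ)/def2-SVP in the gas phase proved 2.1 kcal/mol too high.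

The saddle point itself carries a single imaginary frequency of 1761i cm-1. H8-N2 makes up 53% of the stretching of the two forming and breaking bonds in the imaginary mode. Along the path the bonds change in one stage. The geometry of the shifting hydrogen can now be taken one bond at a time. The methyl carbon starts with H8-C8 measuring 1.09 Å at the reactant end of the path, and the saddle point has H8-C8 measuring 1.40 Å at the transition state. The forecast of 1.40 Å for H8-C8 proved exactly right, which counts as a hit. On the nitrogen side, the path ends with H8-N2 measuring 1.02 Å at the product end of the path, and the optimised saddle point has H8-N2 measuring 1.32 Å at the transition state. The forecast of 1.33 Å for H8-N2 proved 0.01 Å too long, which counts as a hit.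

How far have the bonds come at that point? For this question, the bond orders are of Wiberg's kind, in the IAO basis and the charges are IAO charges, at B3LYP-D3(BJ)/def2-SVP. The saddle point shows H8-N2 with a bond order of 0.44 at the transition state and H8-C8 with a bond order of 0.44. Within the chain it has C8-C4 with a bond order of 1.37 and C7-C1 with a bond order of 1.36. Beside these stand C4-C7 with a bond order of 1.47 and C1-N2 with a bond order of 1.50. H8-N2 has made 49% of its change in bond order, and H8-C8 has made 53% of its change in bond order. The two forming and breaking bonds have made 51% of their change in bond order on average, with a synchronicity of 0.96 at the transition state. The blind forecast that the transition state would be central holds: the saddle point is central.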